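`FC(F)(F)[C:4]#[N+:3][N-:5]c1ccccc1.c1coc([C:9]#[N:2])n1`

What does exchanging the group on C9 of the nitrile partner, trifluoromethyl for oxazol-2-yl, do to the barrier and to the transition state of its reaction with `FC(F)(F)[C:4]#[N+:3][N-:5]c1ccccc1`?

Two bonds form, C4-N2 and N5-C9, as drawn for the oxazol-2-yl member in `FC(F)(F)[C:4]#[N+:3][N-:5]c1ccccc1.c1coc([C:9]#[N:2])n1>>FC(F)(F)[c:4]1[n:3][n:5](-c2ccccc2)[c:9](-c2ncco2)[n:2]1`. C4-N3 and N2-C9 are drawn as triple bonds in the two reactants. Going round the five-membered ring of `FC(F)(F)[c:4]1[n:2][c:9](-c2ncco2)[n:5](-c2ccccc2)[n:3]1`, one meets C4, N3, N5, C9 and N2. In `FC(F)(F)[C:4]#[N+:3][N-:5]c1ccccc1`, N3 carries the formal positive charge and N5 the formal negative charge; N5 also bears the phenyl group, and C4 bears a trifluoromethyl group. The partner is `[N:2]#[C:9]C(F)(F)F` in the trifluoromethyl member and `[N:2]#[C:9]c1ncco1` in the oxazol-2-yl member. The varied group therefore sits directly on C9, an atom that gains a bond, while N2, the other end of the nitrile, carries no group.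

Two things are open. How high is the barrier in each member? And what does the transition state look like at the bond to C9 and at the bond to N2?

The setting, unless another is named: electronic energy, ωB97M-V/def2-TZVP//B3LYP-D3(BJ)/def2-SVP, the gas phase, with a barrier measured from the separated molecules. In the calculation, going from the trifluoromethyl member to the oxazol-2-yl member raises the barrier in electronic energy above the separated molecules at ωB97M-V/def2-TZVP//B3LYP-D3(BJ)/def2-SVP in the gas phase by 2.0 kcal/mol, from 5.6 kcal/mol to 7.6 kcal/mol. The calculation also finds that the barrier in electronic energy above the separated molecules at B3LYP-D3(BJ)/def2-SVP in the gas phase for the oxazol-2-yl member, 3.3 kcal/mol, is higher than that for the trifluoromethyl member, 1.2 kcal/mol.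

Now the transition states, where the reacting atoms form a ring of five atoms in both members. By bond order is meant the Wiberg bond order in the IAO basis, at B3LYP-D3(BJ)/def2-SVP. The group stands on C9. The bond to ask about next is N5-C9. In the optimised structures, N5-C9 at the transition state of the trifluoromethyl member, 2.30 Å, is shorter than that bond at the transition state of the oxazol-2-yl member, 2.51 Å. Then the other new bond: C4-N2 at the transition state of the trifluoromethyl member, 2.16 Å, is longer than that bond at the transition state of the oxazol-2-yl member, 2.01 Å. Inside each structure, C4-N2 at the transition state of the trifluoromethyl member, 2.16 Å, is shorter than N5-C9, 2.30 Å, and C4-N2 at the transition state of the oxazol-2-yl member, 2.01 Å, is shorter than N5-C9, 2.51 Å.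

How far have the two forming bonds come? The mean share of their change in bond order that the two forming bonds have made at the transition state of the trifluoromethyl member, 17%, and that at the transition state of the oxazol-2-yl member, 17%, are about the same. Bond by bond, C4-N2 and N5-C9 are about equally far along at the transition state of the trifluoromethyl member. How evenly do the two bonds change? Computed for the pair, the synchronicity at the transition state of the trifluoromethyl member, 0.89, is larger than that at the transition state of the oxazol-2-yl member, 0.59. And where on the path do these structures stand? Here the transition state is early in both members.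

Where does the step end? At the product, the reaction energy in electronic energy between the separate, relaxed molecules of the two sides at ωB97M-V/def2-TZVP//B3LYP-D3(BJ)/def2-SVP in the gas phase for the trifluoromethyl member, -91.1 kcal/mol, is lower than that for the oxazol-2-yl member, -88.4 kcal/mol.

Does the N5-C9 distance at the transition state go along with the barrier in this pair?

In this pair the lower barrier in electronic energy above the separated molecules at ωB97M-V/def2-TZVP//B3LYP-D3(BJ)/def2-SVP in the gas phase goes with the shorter N5-C9 distance at the transition state.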